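`C[C:2](=[CH2:9])[N-:3][N+:7]#[C:4]C1OCCO1>>C[C:2]1=[N:3][N:7]=[C:4](C2OCCO2)[CH2:9]1`

`C[C:2](=[CH2:9])[N-:3][N+:7]#[C:4]c1cccc(F)c1>>C[C:2]1=[N:3][N:7]=[C:4](c2cccc(F)c2)[CH2:9]1`

The two reactions shown share their class: either one, taken from left to right as drawn, is a 1,5-electrocyclisation of an N-vinyl nitrile imine.

One change separates the two: the group on C4 is a 1,3-dioxolan-2-yl ring in the 1,3-dioxolan-2-yl member and a 3-fluorophenyl ring in the 3-fluorophenyl member. Left-hand side of each: an open chain, with C9 double-bonded to C2, C2 single-bonded to N3, N3 single-bonded to N7 and N7 triple-bonded to C4, plus a formal negative charge on N3 and a formal positive charge on N7. Right-hand side of each: a five-membered ring with no formal charges. Its ring atoms, in order, are C2, N3, N7, C4 and C9. The new bond is C4-C9, which closes that ring. No bond is lost outright as drawn. C2-C9 drops to a single bond, N3-C2 rises to a double bond, and C4-N7 is triple on the left and double on the right. The group stands on C4 on both sides, directly on an atom whose bonds change: at the end of the chain on the left, as a substituent on the ring on the right. In the 1,3-dioxolan-2-yl member the carbon attached to C4 has the two ring oxygens next to it; in the 3-fluorophenyl member the fluorine stands meta to the attached carbon, further off.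

Two reaction energies within 1.0 kcal/mol of each other are too close to call; otherwise the more negative one is named as the lower; the structures of reactants and products were optimised once, in the gas phase, and both media use them; for both members the reaction energy is taken between the reactant and the product, each at its lowest located minimum, right-hand side less left-hand side; the level B3LYP-D3(BJ)/def2-SVP and electronic energy are common to the four reaction energies.

The reaction energies in the gas phase are -39.9 kcal/mol (the 1,3-dioxolan-2-yl member) and -40.7 kcal/mol (the 3-fluorophenyl member); with a difference of 0.8 kcal/mol no lower member is named.

For the reaction energy in a conductor-like polarizable continuum model of acetonitrile the calculation returns -44.2 kcal/mol for the 1,3-dioxolan-2-yl member and -45.3 kcal/mol for the 3-fluorophenyl member: a difference of 1.1 kcal/mol, and the 3-fluorophenyl member lies lower.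

The difference, the 3-fluorophenyl member's reaction energy less the 1,3-dioxolan-2-yl member's, is itself a reaction energy: that of a formal exchange, the 3-fluorophenyl member's reaction run forwards and the 1,3-dioxolan-2-yl member's run backwards.

On going from the gas phase to the conductor-like model of acetonitrile the reaction energy of the 1,3-dioxolan-2-yl member shifts by -4.3 kcal/mol, the one of the 3-fluorophenyl member by -4.6 kcal/mol; with its sign, the difference is -0.8 kcal/mol before and -1.1 kcal/mol after the change, 0.3 kcal/mol apart.

For 86 pairs from 59 reactions of the class, a pair's difference changes by a median of 0.5 kcal/mol, against 3.5 kcal/mol for a reaction energy alone, both as sizes; in eight pairs out of ten the change is 1.0 kcal/mol or less; 54 pairs can be ranked in the gas phase, and in the conductor-like model of acetonitrile the ranking is unchanged in 44, reversed in none and lost, as too close, in 10; this pair was itself counted.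

In the case of one more pair from this class, estimate the difference in the conductor-like model of acetonitrile by the one in the gas phase; eight times out of ten the two lie within 1.0 kcal/mol; in 44 of the 54 ranked pairs the lower member stays the same; one reaction energy alone shifts by 3.5 kcal/mol in the median, at least double the 0.5 kcal/mol of a difference; agreement between the two settings is counted; the accuracy of the continuum model is a separate matter.

In this pair the difference changes by 0.3 kcal/mol, within the rule's 1.0 kcal/mol; the call is too close in the gas phase; in the conductor-like model of acetonitrile the lower reaction energy belongs to the 3-fluorophenyl member.

How often such an estimate holds was counted on some computed cases of the class; for further cases it may hold less often.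

With the geometries unchanged, a better level, ωB97M-V/def2-TZVP, gives gas-phase reaction energies of -51.6 kcal/mol for the 1,3-dioxolan-2-yl member and -52.2 kcal/mol for the 3-fluorophenyl member.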